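Start with the groups on the reacting atoms in `C[CH:7]=[N+:2]=[N-:5].FC(F)(F)[N:9]=[CH2:3]>>C[C@H:7]1[N:2]=[N:5][N:9](C(F)(F)F)[CH2:3]1`. As drawn, from left to right, this step is a 1,3-dipolar cycloaddition of a diazo compound to an imine. The diazo compound offers a chain of three atoms: C7, N2 and N5. C7 is the carbon end of that chain; it carries one methyl group and one hydrogen, and a double bond joins it to N2. N2 is the middle atom, bears the formal plus charge and has no substituent. N5 is the open end of the chain, with the formal minus charge and no substituent either. The imine offers two reacting atoms, joined by a carbon-nitrogen double bond. C3 is a methylene end with two hydrogens and no other group. N9 carries the trifluoromethyl group, attached through that group's carbon, which holds three fluorines. The methyl-bearing carbon of the diazo compound meets the methylene end of the imine, and the open nitrogen end meets the nitrogen that carries the trifluoromethyl group. Two bonds form in this step. C7-C3 forms, carbon to carbon, and N5-N9 forms, nitrogen to nitrogen. C7-N2 drops to a single bond, and C3-N9 drops to a single bond. Between N2 and N5 the drawing shows a double bond on both sides of the arrow. At the saddle point the reacting atoms form a ring of five: C7, N2, N5, N9 and C3. The product is a neutral five-membered ring with three nitrogens in a row, N2, N5 and N9, and two carbons, C3 and C7. The methyl group and one hydrogen stay on C7, now a stereocentre drawn in one configuration, and the trifluoromethyl group stays on N9. B3LYP-D3(BJ)/def2-SVP for energies, geometries and harmonic frequencies alike, ideal gases at 298.15 K and 1 atm each; in this class two molecules meet at the saddle point, and barriers count from the separated molecules. Added here are the changes in zero-point energy and thermal enthalpy and the entropy term, which is minus the temperature times the change in entropy. The barrier goes from 2.9 kcal/mol in electronic energy to 17.5 kcal/mol in free energy: by +14.6 kcal/mol. Two molecules become one unit at the saddle point, so free motion turns into vibration: the entropy term alone comes to +13.8 kcal/mol. Over 54 counted reactions of the class: a median of +14.7 kcal/mol, +13.8 kcal/mol to +15.8 kcal/mol for four in five; here it lies inside that range. Among these reactions a correction of +14.7 kcal/mol brought the electronic barrier to the one in free energy, within a margin of 1.1 kcal/mol, in at least four cases in five. 2.9 kcal/mol plus 14.7 kcal/mol makes 17.6 kcal/mol; computed: 17.5 kcal/mol; the gap, 0.1 kcal/mol, lies inside the margin.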